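Exam question: for the step `[H]/N=[C:6](/[CH:8]=[CH2:2])[CH2:7][CH2:3][NH2:9]>>[CH2:7]=[CH2:3].N=[C:6]=[CH:8][CH2:2][NH2:9]`, how far does the barrier differ from level to level on one set of optimised geometries?

The ring of atoms in which the bonds change has six members at the saddle point: C6, C7, C3, N9, C2 and C8. Going round this ring with the structures in hand gives the bookkeeping of the step. In the reactant, C6 carries a doubly bonded nitrogen, a vinyl group made of C8 and C2, and a chain of C7 and C3 that ends in the amino nitrogen N9. C7-C6 breaks, C3-N9 breaks, and N9-C2 forms. C7-C3 rises to a double bond, and these two carbons leave as the two-carbon product. On the other side of the ring, C8-C2 drops to a single bond and C6-C8 rises to a double bond. The amino group therefore ends up on C2, in the product that keeps C6, C8 and C2.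

The saddle point and the minima on both sides were optimised at B3LYP-D3(BJ)/def2-SVP, and every other level here is a single point on those geometries. What does a change of level do to the barrier of this step? How high does the barrier stand at each level? What energy lies between the two ends of the path?

Throughout, the level is B3LYP-D3(BJ)/def2-SVP in the gas phase and the energies are given in electronic energy, unless something else is named; a barrier is counted from the minimum at the reactant end of the path.

Start with the two levels that share their basis set and differ in the dispersion term. At B3LYP-D3(BJ)/def2-SVP, in electronic energy, the D3(BJ) dispersion term moves the barrier, counted from the minimum at the reactant end of the path, by 0.8 kcal/mol, which counts as about the same. The remaining level differs from the geometry's own in both functional and basis set. In electronic energy in the gas phase, the change from B3LYP-D3(BJ)/def2-SVP to ωB97M-V/def2-TZVP//B3LYP-D3(BJ)/def2-SVP raises the barrier, counted from the minimum at the reactant end of the path, by 7.3 kcal/mol.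

Now the barriers themselves, in the same order of levels, starting from the geometry's own. On the geometries optimised at B3LYP-D3(BJ)/def2-SVP, the saddle point's and those of the minima on both sides, the barrier in electronic energy above the minimum at the reactant end of the path in the gas phase comes to 72.5 kcal/mol at B3LYP-D3(BJ)/def2-SVP, 73.3 kcal/mol at B3LYP/def2-SVP and 79.8 kcal/mol at ωB97M-V/def2-TZVP.

The reactant side of the step is one molecule and the product side is two. For these two ends, the calculation has a 31.9 kcal/mol reaction energy in electronic energy between the minima at the two ends of the path at B3LYP-D3(BJ)/def2-SVP in the gas phase. Beside it stands a 29.6 kcal/mol reaction energy in electronic energy between the minima at the two ends of the path at B3LYP/def2-SVP//B3LYP-D3(BJ)/def2-SVP in the gas phase. The third entry is a 31.9 kcal/mol reaction energy in electronic energy between the minima at the two ends of the path at ωB97M-V/def2-TZVP//B3LYP-D3(BJ)/def2-SVP in the gas phase.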